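The ring of atoms in which the bonds change is where I look first when reading `CO/[CH:2]=[CH:9]\[CH:4]=[CH2:8].CN(C)C(=O)[C:5]#[CH:6]>>CO[C@@H:2]1[CH:9]=[CH:4][CH2:8][CH:6]=[C:5]1C(=O)N(C)C`. At the saddle point the reacting atoms form a ring of six: C2, C9, C4 and C8 of the diene `C=C/C=C\OC`, plus C5 and C6 of the alkyne `C#CC(=O)N(C)C`.

From the drawing, two bonds form. C8, the methylene end of the diene, joins C6, the alkyne carbon that carries a hydrogen, in the new bond C8-C6. C2, which carries the methoxy group, joins C5, which carries the dimethylamide group, in the new bond C2-C5. In the drawn product, C9-C2 and C8-C4 have each dropped to a single bond, and C4-C9 has risen to a double bond. The triple bond C6-C5 is now a double bond. The product ring therefore has two double bonds, with the methoxy and dimethylamide groups on neighbouring ring carbons.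

The step drawn here, read from left to right, is a Diels-Alder reaction with an alkyne as the dienophile. Turning an acyl group about its bond to the alkyne carbon can give more than one saddle point, and only one of them is given here, so its barrier is not shown to be the lowest; a check of eight reactions of amide, aldehyde, trifluoromethyl ketone and diester alkynes (b3lyp-d3bj with def2-svp, up to five starts each) found two to four, the two lowest about the same in height on six, close on two.

The saddle point and the minima on both sides were optimised at B3LYP-D3(BJ)/def2-SVP, and each of the other three levels is a single point on those structures. As someone planning a synthesis, I have plain questions. What does each single point do to the barrier? How high is the barrier at each level? And what reaction energy goes with each level?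

Energies are given in electronic energy at B3LYP-D3(BJ)/def2-SVP in the gas phase and a barrier is counted from the separated molecules, unless something else is named.

Take the single points one at a time. For the first, from B3LYP-D3(BJ)/def2-SVP to B3LYP/6-31G(d)//B3LYP-D3(BJ)/def2-SVP the barrier, counted from the separated molecules, rises by 9.7 kcal/mol; both barriers are in electronic energy in the gas phase. The second has a new functional name and keeps the basis set of the geometry's own level: from B3LYP-D3(BJ)/def2-SVP to ωB97X-D/def2-SVP//B3LYP-D3(BJ)/def2-SVP the barrier, counted from the separated molecules, rises by 4.5 kcal/mol; both barriers are in electronic energy in the gas phase. The third keeps that new name and changes the basis set: from B3LYP-D3(BJ)/def2-SVP to ωB97X-D/def2-TZVP//B3LYP-D3(BJ)/def2-SVP the barrier, counted from the separated molecules, rises by 8.8 kcal/mol; both barriers are in electronic energy in the gas phase.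

Now the barriers themselves, in the same order of levels: one set of structures, the saddle point and the minima on both sides as optimised at B3LYP-D3(BJ)/def2-SVP, gives a barrier in electronic energy above the separated molecules in the gas phase of 11.2 kcal/mol at B3LYP-D3(BJ)/def2-SVP, 20.9 kcal/mol at B3LYP/6-31G(d), 15.7 kcal/mol at ωB97X-D/def2-SVP and 20.0 kcal/mol at ωB97X-D/def2-TZVP.

The reaction energy is the remaining question. For the level of the geometry, the calculation finds a -62.8 kcal/mol reaction energy between the separate, relaxed molecules of the two sides, in electronic energy at B3LYP-D3(BJ)/def2-SVP in the gas phase. The first single point carries a -54.4 kcal/mol reaction energy between the separate, relaxed molecules of the two sides, in electronic energy at B3LYP/6-31G(d)//B3LYP-D3(BJ)/def2-SVP in the gas phase. The second carries a -68.8 kcal/mol reaction energy between the separate, relaxed molecules of the two sides, in electronic energy at ωB97X-D/def2-SVP//B3LYP-D3(BJ)/def2-SVP in the gas phase. The third carries a -61.4 kcal/mol reaction energy between the separate, relaxed molecules of the two sides, in electronic energy at ωB97X-D/def2-TZVP//B3LYP-D3(BJ)/def2-SVP in the gas phase.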